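`[CH:2]#[N+:8][NH-:6].COB(OC)[C:3]#[CH:4]`

The ring of five atoms where the bonds change holds C2, N8 and N6 from one molecule and C3 and C4 from the other. The reaction as drawn: `[CH:2]#[N+:8][NH-:6].COB(OC)[C:3]#[CH:4]>>COB(OC)[c:3]1[cH:2][n:8][nH:6][cH:4]1`. The first molecule is an open chain of three atoms, C2, N8 and N6. C2 carries one hydrogen and a triple bond to N8, N8 has the formal plus charge, and N6 carries one hydrogen and the formal minus charge. The second molecule has a carbon-carbon triple bond between C3 and C4, with a hydrogen on C4 and a boron on C3; that boron carries two methoxy groups. Two bonds form in this step: C2-C3 forms between the carbon end of the chain and the boron-bearing carbon, and N6-C4 forms between the nitrogen end and the hydrogen-bearing carbon. C2-N8 and C3-C4 are drawn triple in the reactants and double in the product, once its ring is written with alternating bonds. What is new in the product is a ring of five atoms with both nitrogens neutral, N6 bearing a hydrogen and N8 bearing none.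

31 reactions that we have computed ourselves make up a card (the numbers of one class's reactions, counted together) of this reaction's class: each is, as drawn, a 1,3-dipolar cycloaddition of a nitrile imine to an alkyne; without exception they pair a nitrile imine with a terminal alkyne; for each the path counted is the one that bonds the substituted carbon of the alkyne to the carbon end of the dipole. Measured from the complex of the two partners, every barrier here is an electronic energy at ωB97M-V/def2-TZVP//B3LYP-D3(BJ)/def2-SVP in the gas phase. On the card the middle eight tenths of the barriers run from 9.3 kcal/mol to 14.0 kcal/mol, around a median of 12.0 kcal/mol. Estimating each member by the median of all the others gives a mean absolute error of 1.7 kcal/mol, and 65% of the members come out within two kcal/mol. For this reaction the estimate, the median of the other members, is 12.0 kcal/mol. Calculated, this reaction's barrier is 9.8 kcal/mol. Held against the range that eight in ten of the card's barriers fill, this barrier lies inside it. The estimate missed by 2.2 kcal/mol, too high; that is larger than the card's mean error of 1.7 kcal/mol. At the saddle point, in eight of ten of the card's reactions C2-C3 measures between 2.32 Å and 2.47 Å; the card's estimate is 2.37 Å, the calculated length 2.42 Å; in eight of ten of the card's reactions N6-C4 measures between 2.27 Å and 2.48 Å; the card's estimate is 2.39 Å, the calculated length 2.23 Å.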